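`c1ccc(O[C:5]([CH:10]=[C:7]=[O:1])=[O:4])cc1.C[CH:3]=[O:6]>>C[C@@H:3]1[O:4][C:5](Oc2ccccc2)=[CH:10][C:7](=[O:1])[O:6]1`

`c1cc([C:5]([CH:10]=[C:7]=[O:1])=[O:4])co1.C[CH:3]=[O:6]>>C[C@@H:3]1[O:4][C:5](c2ccoc2)=[CH:10][C:7](=[O:1])[O:6]1`

Read from left to right, both reactions drawn here are of one class: each is a [4+2] cycloaddition of an alpha-oxoketene with a carbonyl compound to a 1,3-dioxin-4-one.

The phenoxy member and the 3-furyl member differ in one group, the one on C5: a phenyl ring joined through an oxygen atom in the phenoxy member, a furan ring joined directly through one of its carbons in the 3-furyl member. The rest of the two drawings is identical. In each ketene molecule, C5 carries O4 as a carbonyl oxygen and is bonded to C10, a carbon with one hydrogen. C10 is doubly bonded to C7, the ketene carbon, which carries O1. C5 is an ester carbonyl carbon in the phenoxy member and a ketone carbon in the 3-furyl member. The other molecule in both reactions is acetaldehyde, its carbon C3 doubly bonded to O6 and carrying a methyl group.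

Two bonds form, the same two in both members: O4-C3 and C7-O6. O4-C5, C10-C7 and C3-O6 each drop to a single bond, and C5-C10 rises to a double bond. The changed group stands on C5, which is bonded to O4, an atom of the new O4-C3 bond.

Each product is a six-membered ring with two oxygen atoms in it. Going round, the ring runs C3, O4, C5, C10, C7, O6 and back to C3. The phenoxy or 3-furyl group stays on C5, the methyl group on C3, and O1 is a carbonyl oxygen on C7.

Every barrier below is an electronic energy in the gas phase; gaps of 1.0 kcal/mol or less are left uncalled; one set of geometries, from B3LYP-D3(BJ)/def2-SVP, serves both levels; the zero of both barriers is the separated molecules.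

For the phenoxy member the barrier at M06-2X/def2-TZVP is 4.6 kcal/mol, for the 3-furyl member it is 3.1 kcal/mol, a gap of 1.5 kcal/mol with the 3-furyl member as the lower.

The barriers at ωB97M-V/def2-TZVP are 3.3 kcal/mol for the phenoxy member and 2.1 kcal/mol for the 3-furyl member; the 3-furyl member's is the lower by 1.2 kcal/mol.

The barriers move by -1.3 kcal/mol for the phenoxy member and by -1.0 kcal/mol for the 3-furyl member between M06-2X/def2-TZVP and ωB97M-V/def2-TZVP; the gap, the 3-furyl member's barrier less the phenoxy member's, goes from -1.5 kcal/mol to -1.2 kcal/mol: a move of 0.3 kcal/mol.

Among 628 counted pairs that 377 reactions of the class form, the sizes of the moves have these medians: 1.3 kcal/mol for a barrier, 0.3 kcal/mol for a gap; for eight of ten gaps the move is 0.6 kcal/mol or less; among the 302 pairs with a called gap at M06-2X/def2-TZVP the order is the same at ωB97M-V/def2-TZVP for 245, the other way round for none and too close to call for 57; this pair is one of those counted.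

When a further pair of the class is taken up, carry the gap over from M06-2X/def2-TZVP to ωB97M-V/def2-TZVP unchanged and allow 0.6 kcal/mol, which covers eight cases of ten; against a gap's 0.3 kcal/mol, a barrier's own median move is 1.3 kcal/mol: twice as much or more; what is counted is what the change of level does to a pair's gap, not the error of either level.

The gap of this pair moves by 0.3 kcal/mol, which lies within the 0.6 kcal/mol that covers eight cases of ten; and the order stands: the lower barrier is the 3-furyl member's at M06-2X/def2-TZVP and at ωB97M-V/def2-TZVP.

How often such an estimate holds was counted on some computed cases of the class; for further cases it may hold less often.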